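Question: in the reaction below, which groups sit at the reacting atoms and which bonds change between them? The reaction as drawn is `N#CC[N:4]=[N+:9]=[N-:5].CC(C)(C)[CH:1]=[CH2:3]>>CC(C)(C)[C@H:1]1[N:5]=[N:9][N:4](CC#N)[CH2:3]1`. As drawn, from left to right, this step is a 1,3-dipolar cycloaddition of an azide to an alkene.

The azide is a chain of three nitrogens, N4, N9 and N5. N4 carries a cyanomethyl group, whose methylene carbon stands between N4 and the cyano group. N9, in the middle of the chain, bears the formal positive charge, and N5, at the open end, bears the formal negative charge. The alkene has its carbon-carbon double bond between C1 and C3. C1 carries one hydrogen and a tert-butyl group, and C3 is a methylene end with two hydrogens. Two bonds form: N4-C3 joins the substituted nitrogen to the methylene end, and N5-C1 joins the open end of the azide to the carbon with the tert-butyl group. C3-C1 drops to a single bond, and N4-N9 drops to a single bond. In the product as drawn, the formal charges are gone, and C1, C3, N4, N9 and N5 make up a five-membered ring. C1 is a stereocentre there, bonded to its hydrogen, the tert-butyl group, C3 and N5.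

The structures are the gas-phase ones throughout, and a solvent model is laid on them in single-point calculations; as its zero a barrier has the separated molecules; all barriers rest on electronic energies from B3LYP-D3(BJ)/def2-SVP. This step has a barrier of 13.4 kcal/mol in a conductor-like polarizable continuum model of acetonitrile and one of 11.7 kcal/mol in the SMD (solvation model based on density) continuum model of acetonitrile, and the shift is -1.7 kcal/mol. Taking the 647 counted steps of the class together, this change of model moves the barrier by -1.4 kcal/mol in the median; -1.7 kcal/mol to -1.0 kcal/mol covers eight of ten steps; this step, itself counted, lies at the lower edge of that span. For a further step that belongs to this class, the class's rule gives that step's barrier in the SMD model of acetonitrile as the one in the conductor-like model of acetonitrile less 1.4 kcal/mol; the margin that goes with the estimate is 0.4 kcal/mol (so far does the span reach from its median); the margin is on the shift alone, not on how true either model is. Worked through for this step, 13.4 kcal/mol less 1.4 kcal/mol equals 12.0 kcal/mol, beside 11.7 kcal/mol computed in the SMD model of acetonitrile, so that 0.3 kcal/mol lies between the two, inside the margin; the barrier in the conductor-like model of acetonitrile, left as it is, lies 1.7 kcal/mol from the value computed in the SMD model of acetonitrile.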